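`CC(C)(C)[C:7]1=[C:8](c2ccco2)[C:6](=[O:5])[C:2](=[O:4])[O:9]1>>CC(C)(C)[C:7]([C:8](c1ccco1)=[C:6]=[O:5])=[O:9].[C-:2]#[O+:4]`

`CC(C)(C)[C:7]1=[C:8](C(F)(F)F)[C:6](=[O:5])[C:2](=[O:4])[O:9]1>>CC(C)(C)[C:7]([C:8](C(F)(F)F)=[C:6]=[O:5])=[O:9].[C-:2]#[O+:4]`

One class holds both reactions shown: taken from left to right as drawn, either one is a loss of carbon monoxide from a furan-2,3-dione to an alpha-oxoketene.

Both the 2-furyl member and the trifluoromethyl member start from the same kind of five-membered ring, made up of O9, C2, C6, C8 and C7, with O4 as a carbonyl oxygen on C2, O5 as a carbonyl oxygen on C6, and a tert-butyl group on C7. In each member the left-hand side is this one ring molecule. The right-hand side is two molecules: an open chain in which C7 carries O9 and C8 carries C6 and O5, and carbon monoxide, made of C2 and O4, with a formal negative charge on C2 and a formal positive charge on O4. The bond changes are the same in both members. O9-C2 breaks and C2-C6 breaks, and these two breaks open the ring and release C2. No new pair of atoms becomes bonded on the right-hand side; the new multiple bonds lie between atoms already joined on the left. O9-C7 rises to a double bond, C6-C8 rises to a double bond, and C2-O4 rises to a triple bond, and C8-C7 drops to a single bond.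

The one group that is changed stands on C8: a furan ring joined through one of its carbons in the 2-furyl member, a carbon bearing three fluorines in the trifluoromethyl member. It sits directly on an atom whose bonds change, on both sides of the reaction. On the left-hand side C8 is a ring atom between C7 and C6; on the right-hand side C8 is a chain atom doubly bonded to C6 and singly bonded to C7. C8 is bonded to C6, one end of C2-C6, and O9-C2 lies further off.

The structures of reactants and products were optimised once, in the gas phase, and both media use them; two reaction energies within 1.0 kcal/mol of each other are too close to call; otherwise the more negative one is named as the lower; only the medium changes; the reaction energies stay electronic and at B3LYP-D3(BJ)/def2-SVP; for both members the reaction energy is taken between the separate, relaxed molecules of the two sides, right-hand side less left-hand side.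

The 2-furyl member's reaction energy in the gas phase amounts to 24.6 kcal/mol, the trifluoromethyl member's to 20.9 kcal/mol; the trifluoromethyl member's reaction energy is the lower of the two, by 3.7 kcal/mol.

Taken in a conductor-like polarizable continuum model of toluene, the reaction energy is 25.2 kcal/mol in the 2-furyl member's case and 21.6 kcal/mol in the trifluoromethyl member's, so that the trifluoromethyl member lies 3.6 kcal/mol lower.

The difference, the trifluoromethyl member's reaction energy less the 2-furyl member's, is itself a reaction energy: that of a formal exchange, the trifluoromethyl member's reaction run forwards and the 2-furyl member's run backwards.

Between the gas phase and the conductor-like model of toluene the shifts in reaction energy are +0.6 kcal/mol for the 2-furyl member, +0.7 kcal/mol for the trifluoromethyl member; the difference reads -3.7 kcal/mol in the gas phase and -3.6 kcal/mol in the conductor-like model of toluene and so changes by 0.1 kcal/mol.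

For 387 counted pairs from 281 reactions of the class, one reaction energy shifts by 1.0 kcal/mol and a pair's difference by 0.2 kcal/mol (median sizes); in eight pairs out of ten the difference changes by 0.5 kcal/mol at most; for the 227 pairs that can be ranked in the gas phase, the ranking in the conductor-like model of toluene is the same in 221, reversed in none and too close to call in 6; this pair is one of the pairs counted for the class.

For one more pair from the class, carry the difference in the gas phase over unchanged; eight times out of ten the difference in the conductor-like model of toluene lies within 0.5 kcal/mol of that; in 221 of the 227 ranked pairs the lower member stays the same; a difference changes by 0.2 kcal/mol in the median, a reaction energy on its own shifts by 1.0 kcal/mol: at least twice as much; the counts compare one setting with the other and give no verdict on the continuum model.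

This pair: a change of 0.1 kcal/mol in the difference, within the 0.5 kcal/mol that covers eight pairs in ten; the ranking is the same both times: the trifluoromethyl member lies lower in the gas phase and in the conductor-like model of toluene.

How often such an estimate holds was counted on some computed cases of the class; for further cases it may hold less often.

With the geometries unchanged, a better level, ωB97M-V/def2-TZVP, gives gas-phase reaction energies of +16.0 kcal/mol for the 2-furyl member and +13.0 kcal/mol for the trifluoromethyl member.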